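`CO/[CH:9]=[CH:7]\[CH:5]=[CH2:6].N#C/[CH:2]=[CH:4]/Cl`

Begin with what the drawings show. The shared partner `N#C/[CH:2]=[CH:4]/Cl` has a double bond between C2 and C4, with a cyano group on C2 and a chlorine on C4. The diene runs C6, C5, C7, C9, and C6 is a bare methylene end. In `[CH2:6]=[CH:5]/[CH:7]=[CH:9]\OC` C9 carries a methoxy group; in `[CH2:6]=[CH:5]/[CH:7]=[CH:9]\C#N` C9 carries a cyano group. Nothing else differs between the two reactions. C6-C4 forms, C9-C2 forms, and a ring of six atoms closes. The group that differs sits directly on a reacting atom, C9, and the atom that C9 bonds to, C2, bears the cyano group of the partner.

What does a sceptic have to know from here? How high is each barrier? Where does each reaction end? How far have the new bonds come at the transition state, and what charge sits on the reacting atoms there?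

The energies need a definition: energies are given in electronic energy at ωB97M-V/def2-TZVP//B3LYP-D3(BJ)/def2-SVP in the gas phase, unless something else is named, and a barrier is counted from the separated molecules. On the barrier, from the methoxy member to the cyano member the barrier in electronic energy above the separated molecules at ωB97M-V/def2-TZVP//B3LYP-D3(BJ)/def2-SVP in the gas phase goes up by 3.9 kcal/mol, from 20.9 kcal/mol to 24.8 kcal/mol. Can one pair of numbers from one method be trusted alone? The geometries come from a second method, and the same comparison can be made there. The barrier in electronic energy above the separated molecules at B3LYP-D3(BJ)/def2-SVP in the gas phase for the methoxy member, 13.7 kcal/mol, is lower than that for the cyano member, 18.3 kcal/mol.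

Where does each reaction end, relative to its separated molecules? The reaction energy in electronic energy between the separate, relaxed molecules of the two sides at ωB97M-V/def2-TZVP//B3LYP-D3(BJ)/def2-SVP in the gas phase for the cyano member, -41.5 kcal/mol, is higher than that for the methoxy member, -44.9 kcal/mol.

Now each transition state, where the calculation has the reacting atoms in a ring of six atoms, endo, for each member. The terms for progress and charge have to be fixed at this point: charges are IAO charges and bond orders are Wiberg bond orders in the IAO basis, at B3LYP-D3(BJ)/def2-SVP. Where on the path does the saddle point lie? The transition state is early in both members.

How far has C9-C2 come, with the changed group at one end of it, and how far has C6-C4 come at the other end of the diene? The two members are about the same in the share of its change in bond order that C6-C4 has made, the share of its change in bond order that C9-C2 has made and the charge on C4, all at the transition state.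

That leaves the charges on the remaining reacting atoms. What charge does C9 carry, the atom with the changed group on it? The charge on C9 at the transition state of the methoxy member, 0.11 e, is more positive than that at the transition state of the cyano member, -0.16 e. And C6, the methylene end? The charge on C6 at the transition state of the cyano member, -0.24 e, is more positive than that at the transition state of the methoxy member, -0.27 e. And C2, the atom that C9 is bonding to? The charge on C2 at the transition state of the cyano member, -0.18 e, is more positive than that at the transition state of the methoxy member, -0.24 e.

Does the charge on C2 go along with the barrier in this pair?

In this pair the lower barrier in electronic energy above the separated molecules at ωB97M-V/def2-TZVP//B3LYP-D3(BJ)/def2-SVP in the gas phase goes with the more negative charge on C2 at the transition state.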